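As drawn in `C/[N:1]=[CH:5]/C.N=[C:7]=[O:9]>>[H]/N=[C:7]1\[O:9][CH:5](C)[N:1]1C`, a methyl group sits on N1 and another methyl group on C5 of the imine, C5 also carries one hydrogen, and C7 of isocyanic acid stands between O9 and a nitrogen that carries one hydrogen. Sorted by what happens to the bonds, this step stands with steps that start from two molecules, from a public data set, recomputed alike, in which likewise a carbon-nitrogen bond forms, a carbon-oxygen bond forms, a carbon-nitrogen double bond becomes a single bond and a carbon-oxygen double bond becomes a single bond. For the class it counts which bonds change and which of them share an atom, nothing else in the molecules; no member has more than 9 non-hydrogen atoms. One double bond of each molecule takes part: C5-N1 in the imine `C/[CH:5]=[N:1]/C` and C7-O9 in the acid `N=[C:7]=[O:9]`. N1-C7 forms between the imine nitrogen and the central carbon of the acid, and C5-O9 forms between the acid oxygen and the imine carbon. In the same step, C5-N1 drops to a single bond and C7-O9 drops to a single bond. The product `[H]/N=[C:7]1\[O:9][CH:5](C)[N:1]1C` holds a new four-membered ring of N1, C7, O9 and C5: N1 now bears its methyl group and two ring carbons, C5 bears methyl, hydrogen, ring oxygen and ring nitrogen, and C7 bears ring oxygen, ring nitrogen and an imino group outside the ring. Both barriers are electronic energies in the gas phase, counted from the separated molecules, on geometries from B3LYP-D3(BJ)/def2-SVP. +3.9 kcal/mol: by so much this step's barrier moves from B3LYP-D3(BJ)/def2-SVP, 34.3 kcal/mol, to ωB97M-V/def2-TZVP, 38.2 kcal/mol. Eight of ten of the 88 steps of its class computed alike show a move between -0.4 kcal/mol and +2.4 kcal/mol, with a median of +1.0 kcal/mol: this step lies over the upper end of that span. The class moves by +1.0 kcal/mol in the median, by less than its allowance; on a single step the median may help or not; the barrier at ωB97M-V/def2-TZVP of a next step computed alike is estimated by its barrier at B3LYP-D3(BJ)/def2-SVP with the class's median added, give or take 1.4 kcal/mol: of the steps counted, eight of ten or more bear that out. Two distances for this step: 3.9 kcal/mol between its barriers at B3LYP-D3(BJ)/def2-SVP and at ωB97M-V/def2-TZVP as they stand, 2.9 kcal/mol once the median is added (35.3 kcal/mol): the latter is outside the allowance. This step belongs to the 88 steps counted.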